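`C[C:8]1=[C:7](c2ccccn2)[CH2:4][CH:2]=[CH:10][CH2:1]1`

H4-H1 has to form, and C4-H4 and C1-H1 have to break, in this reaction: `C[C:8]1=[C:7](c2ccccn2)[CH2:4][CH:2]=[CH:10][CH2:1]1>>C[c:8]1[c:7](-c2ccccn2)[cH:4][cH:2][cH:10][cH:1]1.[H][H]`. The step drawn here, read from left to right, is a loss of dihydrogen from a cyclohexa-1,4-diene to an arene. The reactant is a six-membered carbon ring, and going round it the atoms run C1, C8, C7, C4, C2, C10. Its two double bonds are C7-C8 and C10-C2. C4 and C1 are the two methylene carbons of the ring, and they stand opposite each other, each with a double bond on either side. Each bears two hydrogens: H4 is one of the pair on C4, and H1 is one of the pair on C1. C4 is bonded to C7, which carries a pyridine ring, joined through the pyridine carbon next to its nitrogen. C1 is bonded to C8, which carries a methyl group. C2 and C10 each bear one hydrogen. What is new on the product side is a benzene ring over these same six carbons, with C4 and C1 now bearing one hydrogen each, and a separate dihydrogen molecule made of H4 and H1. Measured from the reactant at its lowest located minimum, the two barriers share one level, B3LYP-D3(BJ)/def2-SVP, which also gave geometries and harmonic frequencies; the gas counts as ideal, 1 atm, 298.15 K; in this class one molecule passes through the saddle point. The Gibbs free energy of activation is the electronic barrier plus the changes in zero-point energy and thermal enthalpy, plus the entropy term, which is minus the temperature times the change in entropy. The electronic barrier of this step, 44.7 kcal/mol, becomes 41.0 kcal/mol in free energy: the correction amounts to -3.7 kcal/mol. Four in five of 107 counted steps of the class show a correction from -4.4 kcal/mol to -3.6 kcal/mol, median -4.0 kcal/mol; this step's correction lies inside that range. Taking 4.0 kcal/mol off the electronic barrier of each of these steps gave the one in free energy to within 0.4 kcal/mol in at least four cases in five: the margin to keep. Here: 40.7 kcal/mol with the median correction, 41.0 kcal/mol by the calculation: 0.3 kcal/mol apart, inside the margin.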